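`c1[cH:7][c:9](-[c:3]2[n:1]c3n(cc(cc3)Br)[c:2]2[NH:5]C2CCCC2)[c:6](c(OC)c1)O[CH3:4]`

Take a fused bicycle, a five-membered ring sharing a bond with a six-membered ring that carries bromine, and tie its five-membered ring by a single bond to a benzene ring with two adjacent methoxy groups. The five-membered ring also carries a nitrogen that holds H5 and a cyclopentyl ring. Have a look at the drawing: `c1[cH:7][c:9](-[c:3]2[n:1]c3n(cc(cc3)Br)[c:2]2[NH:5]C2CCCC2)[c:6](c(OC)c1)O[CH3:4]` The moving part is C3-C9, the link between the two halves. The motion is the passage of two linked aromatic rings through one plane. Of the four atoms beside the axis, N1 is bare, C2 bears a nitrogen substituent, C7 bears a hydrogen and C6 bears a methoxy group. A neural network potential named OrbMol v2 produced both energies and geometries. At the transition state C2 faces C7 and N1 faces C6. The path studied here takes that one passage. A second flat form, C2 beside C6, was left out.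

The forecaster weighed the pull of the two rings towards one plane against the neighbours on each side of the bond, and judged that the start had to be clearly twisted. N1 looked small, with only a lone pair, and C2 looked burdened by the bulky amine, while C7 held only H7 and C6 held a methoxy oxygen. That methoxy, crowded by its neighbour, was pictured with its methyl swung out of the ring plane and the oxygen's lone pairs exposed. The flat form in question seemed the better of the two available, pairing the amine with H7 and N1 with the oxygen, yet it still carried a cost from lone pairs repelling each other and from H7 pressing on the amine nitrogen, which could pivot and pyramidalise in relief. At the twisted minimum, H5 was thought likely to lean towards the methoxy oxygen or the benzene face, a small gain lost on flattening. Conjugation regained in the plane was taken to offset part of that penalty. The forecaster therefore settled on a twist about halfway to perpendicular and a modest barrier.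

Now for the calculation. The potential mimics ωB97M-V/def2-TZVPD. Start with the shape along the path. The twist about C3-C9 is about 65° in the first minimum, 5° at the saddle and about 85° in the second minimum. For the twist at the start the guess stood at 45°, about 20° too narrow. Next come the bond and the angle beside it. At the saddle point C3-C9 stands at 1.48 Å; it is 1.47 Å in the first minimum and 1.48 Å in the second minimum. The angle C3-C9-C7 passes from 121° through 120° in the transition state to 121°. Two contacts mark the passage. Where C2 passes C7, the nearest approach is H5···H7 at 1.96 Å, and where N1 passes C6, N1···H4 closes to 2.63 Å in the transition structure. Now the energy. Barriers start from the first minimum, in gas-phase electronic energy. The path crosses a saddle point 7.5 kcal/mol above the start. One initial conformer underlies the barrier. The step ends 3.6 kcal/mol above its start, leaving 3.9 kcal/mol for the reverse step. On the barrier the forecaster gave 3.5 kcal/mol, which is 4.0 kcal/mol too low.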